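Question: for the addition of `COc1ccc(C#[N+][O-])cc1` to `CC1=CC1`, how high is the barrier at each of the levels applied to the same set of optimised geometries?

Read the structures as drawn. In `COc1ccc([C:3]#[N+:8][O-:7])cc1` the carbon C3 is attached to a benzene ring that carries a methoxy group opposite to it; C3 is triply bonded to N8, which bears a formal positive charge, and N8 is bonded to O7, which bears a formal negative charge. In `C[C:9]1=[CH:4]C1` the double bond C9-C4 lies in a ring of three carbon atoms; C9 carries a methyl group and C4 a hydrogen. The product `COc1ccc([C:3]2=[N:8][O:7][C@H:4]3C[C@@:9]23C)cc1` tells which ends meet. C3-C9 forms and O7-C4 forms. C3-N8 drops to a double bond, and C9-C4 drops to a single bond. The methyl group thus ends up on the carbon next to C3, and the oxygen is joined to the carbon that bears hydrogen. At the saddle point the reacting atoms C3, N8, O7, C4 and C9 form a ring of five atoms.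

The saddle point and the minima on both sides were optimised at B3LYP-D3(BJ)/def2-SVP in the gas phase; each other level is a single point on those geometries. A convention comes next: energies are given in electronic energy at B3LYP-D3(BJ)/def2-SVP in the gas phase, unless something else is named, and a barrier is counted from the separated molecules.

How high is the barrier at each level? The answer in one line is that on the geometries optimised at B3LYP-D3(BJ)/def2-SVP, the saddle point's and those of the minima on both sides, the barrier in electronic energy above the separated molecules in the gas phase comes to 7.9 kcal/mol at B3LYP-D3(BJ)/def2-SVP, 15.2 kcal/mol at M06-2X/def2-TZVP and 14.1 kcal/mol at ωB97X-D/def2-TZVP.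

What does each level give for the reaction energy? The geometry's own level yields a reaction energy in electronic energy between the separate, relaxed molecules of the two sides at B3LYP-D3(BJ)/def2-SVP in the gas phase that comes to -64.8 kcal/mol. Next comes a reaction energy in electronic energy between the separate, relaxed molecules of the two sides at M06-2X/def2-TZVP//B3LYP-D3(BJ)/def2-SVP in the gas phase that comes to -66.5 kcal/mol. The third value is a reaction energy in electronic energy between the separate, relaxed molecules of the two sides at ωB97X-D/def2-TZVP//B3LYP-D3(BJ)/def2-SVP in the gas phase that comes to -67.3 kcal/mol.

How far does each barrier lie from that of the geometry's own level? As computed, set against B3LYP-D3(BJ)/def2-SVP, M06-2X/def2-TZVP//B3LYP-D3(BJ)/def2-SVP raises the barrier, counted from the separated molecules, by 7.2 kcal/mol, both in electronic energy in the gas phase. For the remaining level, set against B3LYP-D3(BJ)/def2-SVP, ωB97X-D/def2-TZVP//B3LYP-D3(BJ)/def2-SVP raises the barrier, counted from the separated molecules, by 6.1 kcal/mol, both in electronic energy in the gas phase.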